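In the reactant `FC(F)[C@@H:4]([O:5][CH:6]=[CH2:3])[CH:8]=[CH2:1]`, C4 bears a difluoromethyl group, the ether oxygen O5 and the vinyl group made of C8 and C1. O5 in turn carries a second vinyl group, made of C6 and C3. The product `FC(F)/[CH:4]=[CH:8]\[CH2:1][CH2:3][CH:6]=[O:5]` is an aldehyde with a cis alkene next to the difluoromethyl group. Reading one structure against the other, C3-C1 forms and O5-C4 breaks. C6-O5 rises to a double bond and C4-C8 rises to a double bond, while C3-C6 drops to a single bond and C8-C1 drops to a single bond. The reacting atoms form a ring of six atoms at the transition state, and its shape is a boat.

The forecaster reasoned that C4 would take on some positive character as the oxygen leaves. It reasoned that the difluoromethyl group should oppose this and make the climb steeper than in an unsubstituted parent. The boat shape was expected to cost something over a chair, with eclipsing along the ring expected to add to the cost. For the reaction energy, the forecaster expected a clear release of energy from the new carbonyl group. It thought that the cis geometry of the new alkene would take some of this back, and that the difluoromethyl group next to the alkene might return a small part.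

A convention comes before any number: unless something else is named, an energy here is an electronic energy at ωB97M-V/def2-TZVP on geometries from B3LYP-D3(BJ)/def2-SVP in the gas phase, and a barrier is counted from the reactant at its lowest located minimum. For the saddle point the calculation finds a 37.0 kcal/mol barrier in electronic energy above the reactant at its lowest located minimum at ωB97M-V/def2-TZVP//B3LYP-D3(BJ)/def2-SVP in the gas phase. The blind forecast of 33.0 kcal/mol for the barrier in electronic energy above the reactant at its lowest located minimum at ωB97M-V/def2-TZVP//B3LYP-D3(BJ)/def2-SVP in the gas phase was 4.0 kcal/mol too low. For the two sides of the step the computed result is a reaction energy in electronic energy between the separate, relaxed molecules of the two sides at ωB97M-V/def2-TZVP//B3LYP-D3(BJ)/def2-SVP in the gas phase that comes to -18.5 kcal/mol. On the energy of reaction: the blind forecast of -17.0 kcal/mol for the reaction energy in electronic energy between the separate, relaxed molecules of the two sides at ωB97M-V/def2-TZVP//B3LYP-D3(BJ)/def2-SVP in the gas phase was 1.5 kcal/mol too high, which counts as a hit.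

The same saddle point can be quoted in other kinds of energy. Zero-point energy is the vibrational energy that a molecule keeps even in its lowest vibrational state. With this term included, going from electronic energy to electronic energy with zero-point energy at B3LYP-D3(BJ)/def2-SVP in the gas phase moves the barrier, counted from the reactant at its lowest located minimum, by 0.9 kcal/mol, which counts as about the same. Thermal terms come next: going from electronic energy to enthalpy at B3LYP-D3(BJ)/def2-SVP in the gas phase lowers the barrier, counted from the reactant at its lowest located minimum, by 1.4 kcal/mol. With the harmonic treatment of all modes, going from electronic energy to free energy (harmonic, 1 atm) at B3LYP-D3(BJ)/def2-SVP in the gas phase moves the barrier, counted from the reactant at its lowest located minimum, by 0.5 kcal/mol, which counts as about the same. Once the low modes are treated after Grimme, going from electronic energy to free energy (low modes after Grimme, 1 atm) at B3LYP-D3(BJ)/def2-SVP in the gas phase moves the barrier, counted from the reactant at its lowest located minimum, by 0.0 kcal/mol, which counts as about the same. At the other standard state, the optimised structures yield a 37.0 kcal/mol barrier in free energy (low modes after Grimme, 1 M) above the reactant at its lowest located minimum at ωB97M-V/def2-TZVP//B3LYP-D3(BJ)/def2-SVP in the gas phase.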